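What barrier and what transition state does the step `C[C:7]1=[CH:9][CH2:5][CH:2]=[C:6](c2ccccc2Cl)[CH2:11]1>>C[c:7]1[cH:9][cH:5][cH:2][c:6](-c2ccccc2Cl)[cH:11]1.[H][H]` have?

The forecaster thought that the two hydrogens on the saturated ring carbons would leave together as one molecule while the ring became a benzene ring. As drawn, from left to right, this step is a loss of dihydrogen from a cyclohexa-1,4-diene to an arene.

The ring of `C[C:7]1=[CH:9][CH2:5][CH:2]=[C:6](c2ccccc2Cl)[CH2:11]1` has six carbons. C5 and C11 are its two saturated carbons, and they stand across the ring from each other. C5 carries H5 and lies between C9 and C2. C11 carries H11 and lies between C7 and C6. The ring double bonds are C9-C7 and C6-C2. The methyl group stands on C7 and the chlorinated aryl group on C6. As drawn, H5-H11 forms while H5-C5 and C11-H11 break.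

The forecaster reasoned that both carbon-hydrogen bonds would break at the same transition state. It thought that the nearly symmetric ring would make the two halves behave alike. The forecaster argued that the gain of the benzene ring would drive the step. It reasoned that the barrier would still be intrinsically high, since two carbon-hydrogen bonds, which it mistook for strong ones though they are doubly allylic and comparatively weak, would have to be largely broken while the new bond between the hydrogens was only forming. The forecaster judged that the methyl and aryl groups would lower the barrier slightly, since neither sat at a reacting hydrogen. At the transition state the carbon-hydrogen bonds should be stretched past their normal length. The two hydrogens should by then have come close, though still noticeably farther apart than in free dihydrogen. The forecaster concluded that the transition state should be central because bond breaking and bond forming would both be partway along and the step would be only mildly exothermic.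

The height of the climb is the next question. Energies are given in electronic energy at B3LYP-D3(BJ)/def2-SVP in the gas phase, unless something else is named, and a barrier is counted from the minimum at the reactant end of the path. The calculation finds a barrier in electronic energy above the minimum at the reactant end of the path at B3LYP-D3(BJ)/def2-SVP in the gas phase that comes to 45.5 kcal/mol. The blind forecast of 42.0 kcal/mol for the barrier in electronic energy above the minimum at the reactant end of the path at B3LYP-D3(BJ)/def2-SVP in the gas phase came out 3.5 kcal/mol too low.

Next come the lengths of the three bonds that change. For the forming bond, the computed path has an H5-H11 distance of 0.76 Å at the product end of the path and an H5-H11 distance of 1.03 Å at the transition state. The forecast of 1.02 Å for H5-H11 came out 0.01 Å too short, which counts as a hit. One breaking bond shows an H5-C5 distance of 1.11 Å at the reactant end of the path and an H5-C5 distance of 1.51 Å at the transition state. The forecast of 1.48 Å for H5-C5 came out 0.03 Å too short, which counts as a hit. The other breaking bond shows a C11-H11 distance of 1.11 Å at the reactant end of the path and a C11-H11 distance of 1.50 Å at the transition state. H5-C5 at the transition state, 1.51 Å, and C11-H11, 1.50 Å, are about the same.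

Bond orders and charges describe the same atoms in another way. Charges are IAO charges and bond orders are Wiberg bond orders in the IAO basis. The three reacting bonds show an H5-H11 bond order of 0.43 at the transition state, an H5-C5 bond order of 0.45 and a C11-H11 bond order of 0.46. The ring bonds at C5 show a C5-C9 bond order of 1.19 and a C5-C2 bond order of 1.20. Those at C11 show a C7-C11 bond order of 1.17 and a C11-C6 bond order of 1.17. The two ring bonds drawn double in the reactant show a C9-C7 bond order of 1.66 and a C6-C2 bond order of 1.63. On the charges, the calculation has H5 with a charge of 0.13 e at the reactant end of the path and H5 with a charge of 0.03 e at the transition state. The carbon that holds it has C5 with a charge of -0.24 e at the reactant end of the path and C5 with a charge of -0.15 e at the transition state.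

What remains is the look of the transition state. Along the path the bonds change in one stage, and along the path H5-C5 and C11-H11 change together. The computed structure has a synchronicity of 0.94 at the transition state. H5-H11 stands at 43% of its change in bond order at the transition state. H5-C5 stands at 52% of its change in bond order, and C11-H11 stands at 51% of its change in bond order. At the transition state, H5-C5 and C11-H11 are about equally far along. On average the three forming and breaking bonds stand at 48% of their change in bond order at the transition state. The blind forecast that the transition state would be central holds: this is a central transition state.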